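In `COC(OC)[C:7](=[O:8])[N:6](C)[SiH:1](C)C>>COC(OC)/[C:7]([O:8][SiH:1](C)C)=[N:6]\C`, the reacting atoms lie in an amide unit: nitrogen N6 bears a methyl group and a dimethylsilyl group, and the carbonyl carbon C7, doubly bonded to oxygen O8, bears a dimethoxymethyl group. The step drawn here, read from left to right, is a 1,3-shift of a silyl group from nitrogen to oxygen. The reactant is a tertiary amide with silicon on its nitrogen. Si1 carries one hydrogen and two methyl groups, and N6 is its fourth neighbour. The dimethoxymethyl carbon carries one hydrogen and two methoxy groups and is joined to C7 by a single bond. In the reactant, O8 has C7 as its one neighbour. Two bonds change at silicon: the Si1-N6 bond breaks and a new Si1-O8 bond forms. Within the unit, the N6-C7 bond rises to a double bond and the C7-O8 bond drops to a single bond. The product is an imidate in which O8 now bears the dimethylsilyl group and N6 bears the methyl group as its one substituent beside C7. Geometries from B3LYP-D3(BJ)/def2-SVP; on them electronic energies in the gas phase, barriers from the reactant at its lowest located minimum. This step's barrier reads 17.9 kcal/mol at B3LYP-D3(BJ)/def2-SVP and 16.9 kcal/mol at B3LYP-D3(BJ)/def2-TZVP, a move by -1.0 kcal/mol. In its class, 185 steps computed alike, the same change comes to -0.5 kcal/mol in the median and to between -0.9 kcal/mol and -0.2 kcal/mol in eight of ten: this step lies under the lower end of that span. For a next step computed alike expect the barrier at B3LYP-D3(BJ)/def2-TZVP within 0.4 kcal/mol of its barrier at B3LYP-D3(BJ)/def2-SVP plus the class's median: it held in eight of ten or more of these steps. Taken as it is, this step's barrier at B3LYP-D3(BJ)/def2-SVP misses the one at B3LYP-D3(BJ)/def2-TZVP by 1.0 kcal/mol; the class's median added gives a sum of 17.4 kcal/mol, 0.5 kcal/mol away: outside the allowance. This step is one of the 185 steps counted.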